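`O=[c:5]1[o:4][c:3](-c2ccc(OC(F)(F)F)s2)[n:7][s:1]1`

Which groups sit on the reacting atoms? C3 carries a thiophene ring, joined through a carbon next to the thiophene sulfur, and C5 carries a carbonyl oxygen outside the ring. N7, S1 and O4 carry no group outside the ring. The whole step as drawn is `O=[c:5]1[o:4][c:3](-c2ccc(OC(F)(F)F)s2)[n:7][s:1]1>>O=[C:5]=[O:4].FC(F)(F)Oc1ccc([C:3]#[N+:7][S-:1])s1`. The step drawn here, read from left to right, is a loss of carbon dioxide from a 1,3,4-oxathiazol-2-one to a nitrile sulfide.

What is the molecule on the left? The reactant is a single five-membered ring built from one sulfur, one nitrogen, one oxygen and two carbon atoms. The thiophene bears a trifluoromethoxy group on its other carbon next to its own sulfur.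

What stands on the right? There are two separate molecules. One is carbon dioxide, `O=[C:5]=[O:4]`, made up of C5, O4 and the carbonyl oxygen. The other is `FC(F)(F)Oc1ccc([C:3]#[N+:7][S-:1])s1`, an open chain running from C3 through N7 to S1. In that chain N7 has a formal positive charge and S1 a formal negative charge.

Which bonds are gone? Two bonds break, both of them in the ring: C3-O4 breaks, and S1-C5 breaks.

Which bonds are new on the product side? Atoms that were apart on the left stay apart on the right, and the new bonding lies between atoms already joined. C5-O4 rises to a double bond. C3-N7 rises to a triple bond.

In this class one molecule becomes two; everything here is at B3LYP-D3(BJ)/def2-SVP in the gas phase, the geometries and harmonic frequencies too; each reaction energy is the difference between the separate, relaxed molecules of the two sides: what the product side has, less what the reactant side has; 298.15 K, every species an ideal gas at 1 atm. In electronic energy the reaction energy is 13.8 kcal/mol, in free energy 0.0 kcal/mol: this step's correction comes to -13.8 kcal/mol. -12.5 kcal/mol is the entropy term by itself: splitting one molecule into two trades vibration for translation and rotation; zero-point energy and thermal enthalpy make up the other -1.3 kcal/mol of the correction. Over 8,144 computed steps of every class in which one molecule becomes two (up to 24 non-hydrogen atoms), the corrections have their median at -15.1 kcal/mol; -17.1 kcal/mol to -13.3 kcal/mol holds four in five; a step of an unknown class can go by this: take 15.1 kcal/mol off its electronic reaction energy, give or take 2.0 kcal/mol. That margin comes from the steps counted, most of which lose a small molecule, and does not hold for every class: many steps that split a molecule take off about 18 kcal/mol. In this one class 261 steps are counted: median correction -14.0 kcal/mol, four fifths of them between -14.4 kcal/mol and -13.8 kcal/mol; this step lies at the upper end of that range. With the class known, take 14.0 kcal/mol off a further step's electronic reaction energy to get the one in free energy, with a margin of 0.4 kcal/mol (how far that range reaches from its median); the two margins come from how far the corrections scatter; the error of the level itself is in neither. Here the rule by the count of molecules yields -1.3 kcal/mol and the calculation 0.0 kcal/mol: a gap of 1.3 kcal/mol, inside that rule's margin of 2.0 kcal/mol. By the class's rule the estimate is 13.8 kcal/mol less 14.0 kcal/mol, or -0.2 kcal/mol: a gap of 0.2 kcal/mol to the computed 0.0 kcal/mol, inside that rule's margin of 0.4 kcal/mol; here the class's rule comes nearer.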